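`C/[N:1]=[N+:5](\C)[N-:7]C(=O)C(F)(F)F.C/[CH:9]=[CH:3]/CC#N`

Which ring of atoms holds the changing bonds? It runs through N1, N5, N7, C9 and C3, and the reaction as drawn is `C/[N:1]=[N+:5](\C)[N-:7]C(=O)C(F)(F)F.C/[CH:9]=[CH:3]/CC#N>>C[N:1]1[N:5](C)[N:7](C(=O)C(F)(F)F)[C@H:9](C)[C@H:3]1CC#N`.

The step drawn here, read from left to right, is a 1,3-dipolar cycloaddition of an azimine to an alkene.

What stands on the left side? Two molecules. The azimine `C/[N:1]=[N+:5](\C)[N-:7]C(=O)C(F)(F)F` is an open chain of three nitrogen atoms, with N1 and N7 as its ends. N1 bears a methyl group and is double-bonded to N5. N5, the middle atom, bears a second methyl group and the formal positive charge. N7 bears the formal negative charge and a trifluoroacetyl group.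

The alkene `C/[CH:9]=[CH:3]/CC#N` has its double bond between C9 and C3, drawn trans. C9 bears a methyl group, and C3 bears a methylene group that carries the cyano group.

What stands on the right side? One molecule, `C[N:1]1[N:5](C)[N:7](C(=O)C(F)(F)F)[C@H:9](C)[C@H:3]1CC#N`: a saturated five-membered ring of three nitrogen atoms and two carbon atoms. C9 and C3 are stereocentres in it, each drawn with a defined configuration.

Which bonds are new, and which are gone? N1-C3 forms and N7-C9 forms, and these two new bonds join the molecules at both ends of the nitrogen chain. The trifluoroacetyl-bearing nitrogen meets the methyl-bearing carbon. N1-N5 drops to a single bond, and C3-C9 drops to a single bond. No bond breaks. What of the formal charges? The product side has none on N5 or N7.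

The class is one in which two molecules become one; the level is B3LYP-D3(BJ)/def2-SVP in the gas phase, for geometries and harmonic frequencies too; each reaction energy is the difference between the separate, relaxed molecules of the two sides: what the product side has, less what the reactant side has; free energies are for ideal gases at 298.15 K, each species at 1 atm. This step has an electronic reaction energy of -45.8 kcal/mol; in free energy it stands at -26.2 kcal/mol: a correction of +19.6 kcal/mol. The entropy term alone comes to +16.2 kcal/mol: the product is one molecule where two moved and turned freely, and that motion is now vibration; the rest of the correction, +3.4 kcal/mol, is zero-point energy and thermal enthalpy. Over 22,021 computed steps of every class in which two molecules become one (up to 28 non-hydrogen atoms), +18.1 kcal/mol is the median correction, and from +16.1 kcal/mol to +19.7 kcal/mol lie four in five; without a class to go by, the estimate is the electronic reaction energy plus 18.1 kcal/mol, give or take 2.0 kcal/mol. That margin comes from the classes counted, most of them cycloadditions, and does not hold for every class: many steps that join two molecules add only about 15 kcal/mol. For the 232 steps counted in this class alone the correction has a median of +19.0 kcal/mol and spans +17.4 kcal/mol to +19.8 kcal/mol in four cases of five; the step told here stands inside that range. With the class known, add 19.0 kcal/mol to a further step's electronic reaction energy to get the one in free energy, with a margin of 1.6 kcal/mol (how far that range reaches from its median); such a margin covers the correction alone and says nothing of how accurate either reaction energy is. For this step the count of molecules alone leads to -27.7 kcal/mol, the calculation to -26.2 kcal/mol: a gap of 1.5 kcal/mol, inside the count's margin of 2.0 kcal/mol. By the class's median, -45.8 kcal/mol plus 19.0 kcal/mol, the estimate for this step is -26.8 kcal/mol: a gap of 0.6 kcal/mol to the computed -26.2 kcal/mol, inside the class's margin of 1.6 kcal/mol; the nearer estimate is the class's.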